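`COC(=O)[C:4]1=[C:6](C)[CH2:9][S@:2](=O)[O:8][CH2:3]1>>COC(=O)[C:4]([C:6](C)=[CH2:9])=[CH2:3].O=[S:2]=[O:8]`

`C[C:6]1=[C:4](c2c(F)c(F)c(F)c(F)c2F)[CH2:3][O:8][S@@:2](=O)[CH2:9]1>>C[C:6]([C:4](c1c(F)c(F)c(F)c(F)c1F)=[CH2:3])=[CH2:9].O=[S:2]=[O:8]`

As drawn, from left to right, either reaction is a retro-hetero-Diels-Alder loss of sulfur dioxide from a sultine to a diene.

What stays the same in both reactions is the six-membered ring of the sultine, read round in the order C3, O8, S2, C9, C6, C4. S2 carries an exocyclic oxygen and is bonded to O8 and to the methylene carbon C9. O8 is bonded to the methylene carbon C3. C6 and C4 are joined by the ring's double bond, and C6 bears a methyl group. In the methoxycarbonyl member and in the pentafluorophenyl member alike, two bonds break: C9-S2 and C3-O8. C9-C6 rises to a double bond. C4-C3 rises to a double bond. C6-C4 drops to a single bond. O8-S2 rises to a double bond. The one group that is changed stands on C4: a methoxycarbonyl group in the methoxycarbonyl member, a pentafluorophenyl group in the pentafluorophenyl member. C4 is itself one of the reacting atoms, an end of both C4-C3 and C6-C4, and neither of the two breaking bonds touches it. Its neighbour C3 is an end of the breaking bond C3-O8. The products are sulfur dioxide, which holds S2, O8 and the exocyclic oxygen, and a diene that keeps the methyl group on C6 and the changed group on C4.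

All barriers here are electronic energies in the gas phase; a barrier means, for both members, the height above the reactant at its lowest located minimum; the energies at both levels rest on the geometries optimised at B3LYP-D3(BJ)/def2-SVP; which barrier is the lower is said only for gaps over 1.0 kcal/mol. The members are compared by their exo transition states, and the endo ones are left out.

For the methoxycarbonyl member the barrier at B3LYP-D3(BJ)/def2-SVP is 18.9 kcal/mol, for the pentafluorophenyl member it is 22.8 kcal/mol, a gap of 3.9 kcal/mol with the methoxycarbonyl member as the lower.

At B3LYP-D3(BJ)/def2-TZVP the barrier is 15.3 kcal/mol for the methoxycarbonyl member and 18.1 kcal/mol for the pentafluorophenyl member: the two lie 2.8 kcal/mol apart, and the methoxycarbonyl member has the lower barrier.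

Set against B3LYP-D3(BJ)/def2-SVP, B3LYP-D3(BJ)/def2-TZVP moves the methoxycarbonyl member's barrier by -3.6 kcal/mol and the pentafluorophenyl member's by -4.7 kcal/mol: the gap (the pentafluorophenyl member's barrier less the methoxycarbonyl member's) goes from +3.9 kcal/mol to +2.8 kcal/mol and so moves by 1.1 kcal/mol.

Among 289 counted pairs that 249 reactions of the class form, the median size of a barrier's move is 4.3 kcal/mol, that of a gap's move 0.4 kcal/mol; 0.9 kcal/mol or less is the move of eight gaps in ten; 148 of the pairs have a gap that is called at B3LYP-D3(BJ)/def2-SVP: at B3LYP-D3(BJ)/def2-TZVP the order is kept in 131 of these, turned round in none and too close to call in 17; this pair is one of those counted.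

As for a further pair of this class, the estimate of the gap at B3LYP-D3(BJ)/def2-TZVP is the gap at B3LYP-D3(BJ)/def2-SVP, to within 0.9 kcal/mol in eight cases of ten; a barrier by itself moves by 4.3 kcal/mol in the median, at least twice as far as a gap (0.4 kcal/mol); how true either level is lies outside these numbers.

Worked on this pair: a move of 1.1 kcal/mol, beyond the allowance of 0.9 kcal/mol; the pair's order holds: the methoxycarbonyl member has the lower barrier at B3LYP-D3(BJ)/def2-SVP and at B3LYP-D3(BJ)/def2-TZVP.

How often such an estimate holds was counted on some computed cases of the class; for further cases it may hold less often.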